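Notes to self, on one saddle point and the several numbers that can all be called its barrier. The step as drawn: `C[O:4][C:9][CH2:3]C(F)(F)F>>C[O:4]/[CH:9]=[CH:3]/C(F)(F)F`. Start with the left side. C9 carries the methoxy oxygen O4, is joined to C3, and has no hydrogen on it. C3 carries H3, one further hydrogen and the trifluoromethyl group. Now the right side: C9 carries both O4 and the former H3, and C3 keeps one hydrogen beside the trifluoromethyl group. So the drawing alone tells me what has to change: H3-C3 breaks, H3-C9 forms, and C3-C9 rises to a double bond.

As drawn, from left to right, this step is a 1,2-shift of hydrogen in a singlet carbene.

Three things to pin down. How high is the barrier for H3 to move from C3 to C9? From which point on the energy surface is it counted? And how far does the number move when the same geometries go to other levels?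

For these notes, energies are given in electronic energy at ωB97M-V/def2-TZVP//B3LYP-D3(BJ)/def2-SVP in the gas phase, unless something else is named, and a barrier is counted from the reactant at its lowest located minimum. For this step the calculation gives a 26.7 kcal/mol barrier in electronic energy above the reactant at its lowest located minimum at ωB97M-V/def2-TZVP//B3LYP-D3(BJ)/def2-SVP in the gas phase.

Starting point next. The step has one reactant molecule, so the count begins on that molecule. The path has a start of its own, though, and I want that number written down as well. Its start carries a 26.7 kcal/mol barrier in electronic energy above the minimum at the reactant end of the path at ωB97M-V/def2-TZVP//B3LYP-D3(BJ)/def2-SVP in the gas phase.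

Now the level of theory, with the structures left alone and only the energy method and basis swapped. Side by side, with the saddle point and the minima on both sides kept as optimised at B3LYP-D3(BJ)/def2-SVP, the barrier in electronic energy above the reactant at its lowest located minimum in the gas phase comes to 24.9 kcal/mol at B3LYP-D3(BJ)/def2-SVP, 22.9 kcal/mol at PBE0-D3(BJ)/def2-SVP, 24.2 kcal/mol at PBE0-D3(BJ)/def2-TZVP, 26.5 kcal/mol at ωB97X-D/def2-TZVP and 26.7 kcal/mol at ωB97M-V/def2-TZVP. Each of these can also be written as a shift against the level that produced the geometries. For the first functional on the small basis, going from B3LYP-D3(BJ)/def2-SVP to PBE0-D3(BJ)/def2-SVP//B3LYP-D3(BJ)/def2-SVP, in electronic energy in the gas phase, lowers the barrier, counted from the reactant at its lowest located minimum, by 2.1 kcal/mol. Moving to the other basis, going from B3LYP-D3(BJ)/def2-SVP to PBE0-D3(BJ)/def2-TZVP//B3LYP-D3(BJ)/def2-SVP, in electronic energy in the gas phase, moves the barrier, counted from the reactant at its lowest located minimum, by 0.7 kcal/mol, which counts as about the same. For the remaining comparison, going from B3LYP-D3(BJ)/def2-SVP to ωB97X-D/def2-TZVP//B3LYP-D3(BJ)/def2-SVP, in electronic energy in the gas phase, raises the barrier, counted from the reactant at its lowest located minimum, by 1.6 kcal/mol.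

Last, where the step leads, which is the product `CO/C=C/C(F)(F)F`. The path ends with a -52.4 kcal/mol reaction energy in electronic energy between the minima at the two ends of the path at B3LYP-D3(BJ)/def2-SVP in the gas phase. The same path shows a -48.5 kcal/mol reaction energy in electronic energy between the minima at the two ends of the path at ωB97M-V/def2-TZVP//B3LYP-D3(BJ)/def2-SVP in the gas phase.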